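The bonds at stake in `C=[C:3]=[C:8](C)[C:1](C)(N)[O:7]O>>C=[C:3]([O:7]O)/[C:8](C)=[C:1](\C)N` are two: C3-O7 forms and C1-O7 breaks. A carbon-oxygen bond forms, a carbon-oxygen bond breaks, a carbon-carbon single bond becomes a double bond and a carbon-carbon double bond becomes a single bond: this pattern the step shares with the other members of its class, steps that start from one molecule, all from two public data sets, all recomputed alike. The sorting looks at the changing bonds and at which of them share an atom, at nothing beyond in the molecule; the members hold up to 10 non-hydrogen atoms.

The reactant is an open chain built on an allene. C3 is the middle carbon of that allene: it has a double bond to a terminal methylene on one side and a double bond to C8 on the other, and it bears no hydrogen. C8 bears a methyl group and a single bond to C1. C1 has four non-hydrogen neighbours: C8, a methyl group, an amino group and O7. O7 is the inner oxygen of a hydroperoxy group, joined to C1 on one side and on the other to a second oxygen, the one that bears the hydrogen. C1 and C3 are both neighbours of C8, which places these two carbons one atom apart. At the saddle point O7, C1, C8 and C3 form a ring of four atoms. In the product C3-C8 drops to a single bond and C8-C1 rises to a double bond, which gives a diene: C3 now bears the hydroperoxy group beside its methylene double bond, and C1 bears the methyl and amino groups at one end of the new double bond.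

Electronic energies in the gas phase, barriers from the minimum at the reactant end of the path; both levels on geometries from B3LYP-D3(BJ)/def2-SVP. +5.6 kcal/mol: by so much this step's barrier moves from B3LYP-D3(BJ)/def2-SVP, 36.3 kcal/mol, to ωB97M-V/def2-TZVP, 41.9 kcal/mol. In its class, 302 steps computed alike, the same change comes to +0.7 kcal/mol in the median and to between -1.5 kcal/mol and +4.4 kcal/mol in eight of ten: this step lies over the upper end of that span. A median move of +0.7 kcal/mol is less than the scatter around it: the allowance counts for more than the median; for a next step of this class computed alike, add the class's median to its barrier at B3LYP-D3(BJ)/def2-SVP and allow 3.7 kcal/mol either way for the barrier at ωB97M-V/def2-TZVP: eight of ten or more of the counted steps lay inside. Left as it stands, this step's 36.3 kcal/mol at B3LYP-D3(BJ)/def2-SVP lies 5.6 kcal/mol from its barrier at ωB97M-V/def2-TZVP; the class's median added gives a sum of 37.0 kcal/mol, 4.9 kcal/mol away: outside the allowance. The 302 steps counted include this step.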